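`N#C[C:5]1=[CH:9][CH:4]=[CH:2]C1.N#C[C:8]#[C:7]C#N>>N#C[C@@:5]12C[C@@H:2]([CH:4]=[CH:9]1)[C:7](C#N)=[C:8]2C#N`

`C[C:5]1=[CH:9][CH:4]=[CH:2]C1.N#C[C:8]#[C:7]C#N>>C[C@@:5]12C[C@@H:2]([CH:4]=[CH:9]1)[C:7](C#N)=[C:8]2C#N`

Read from left to right, both reactions drawn here are of one class: each is a Diels-Alder reaction with an alkyne as the dienophile.

The cyano member and the methyl member differ at one position: C5 carries a cyano group in the cyano member and a methyl group in the methyl member. Everything else in the two drawings is alike. Each diene is a five-membered carbon ring, a substituted cyclopentadiene, with double bonds C5-C9 and C4-C2, joined by C9-C4, and an unlabelled methylene carbon linking C2 back to C5. The partner in both reactions is dicyanoacetylene: a C8-C7 triple bond with a cyano group on each of its two carbons. Two bonds form, C5-C8 and C2-C7, and the drawing shows no bond breaking outright. Within the diene, C5-C9 and C4-C2 each drop to a single bond and C9-C4 rises to a double bond; C8-C7 goes from triple to double. The varied group stands directly on a reacting atom: C5 is one end of the diene and one end of the new bond C5-C8. Each product is a bicyclic diene: a six-membered ring of C5, C9, C4, C2, C7 and C8, bridged across C5 and C2 by the methylene carbon, with double bonds C9-C4 and C8-C7 and cyano groups on C7 and C8.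

Electronic energy and the gas phase apply to every barrier here; each structure is the one optimised at B3LYP-D3(BJ)/def2-SVP, whatever the level of its energy; either member's barrier starts from the separated molecules; two barriers that lie 1.0 kcal/mol or less apart count as too close to call.

For the cyano member the barrier at B3LYP-D3(BJ)/def2-SVP is 12.3 kcal/mol, for the methyl member it is 4.4 kcal/mol; between the two lies a gap of 7.9 kcal/mol, the methyl member being the lower.

The cyano member's barrier stands at 16.1 kcal/mol and the methyl member's at 8.3 kcal/mol at ωB97M-V/def2-TZVP; the methyl member's is the lower by 7.8 kcal/mol.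

The cyano member's barrier moves by +3.8 kcal/mol from B3LYP-D3(BJ)/def2-SVP to ωB97M-V/def2-TZVP, the methyl member's by +3.9 kcal/mol; with its sign, as the methyl member's barrier less the cyano member's, the gap reads -7.9 kcal/mol and then -7.8 kcal/mol: a move of 0.1 kcal/mol.

Taking the counted pairs of the class together, 67 pairs of 89 reactions, barriers move by 5.5 kcal/mol in the median, gaps by 0.5 kcal/mol, each taken without its sign; in eight of ten pairs the gap moves by 0.9 kcal/mol at most; of the 44 pairs whose gap is called at B3LYP-D3(BJ)/def2-SVP, the order at ωB97M-V/def2-TZVP is the same in 39, the reverse in 1 and too close to call in 4; this pair is one of those counted.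

As for a further pair of this class, the gap at ωB97M-V/def2-TZVP is usually found within 0.9 kcal/mol of the gap at B3LYP-D3(BJ)/def2-SVP; against a gap's 0.5 kcal/mol, a barrier's own median move is 5.5 kcal/mol: twice as much or more; the 0.9 kcal/mol comes from the spread of the gaps' moves and says nothing of the error of either level.

For this pair the gap's move is 0.1 kcal/mol: within the 0.9 kcal/mol that covers eight cases of ten; the methyl member has the lower barrier at B3LYP-D3(BJ)/def2-SVP and at ωB97M-V/def2-TZVP alike: the order holds.

How often such an estimate holds was counted on some computed cases of the class; for further cases it may hold less often.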